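`C[N:5](C)[CH2:3]C.N/[CH:4]=[CH:8]\O`

We start with what sits on the reacting atoms as drawn. C3 is the methylene carbon of an ethyl group, with a methyl group on one side and N5 on the other, and N5 carries two methyl groups besides C3. In the other molecule C4 and C8 share a double bond; C4 bears an amino group and C8 a hydroxy group. Let us write the reaction out: `C[N:5](C)[CH2:3]C.N/[CH:4]=[CH:8]\O>>C[N:5](C)[CH:4](N)[CH:8](O)[CH2:3]C`. Reading across the arrow, C3-N5 breaks, C3-C8 forms and N5-C4 forms, while C8-C4 drops to a single bond. C3 ends up on the carbon with the hydroxy group, and N5 ends up on the carbon with the amino group. C3, N5, C4 and C8 are the reacting atoms, and at the transition state they form a ring of four atoms.

What would one anticipate from these structures alone? The forecaster reasoned that a saturated carbon-nitrogen bond would be strong and unactivated, with no radical, metal or strong acid there to help. The forecaster concluded that the step would have to carry an alkyl group across a double bond through a four-center arrangement. The forecaster judged such additions to be among the costliest concerted steps open to closed-shell molecules, and it expected a barrier beyond thermal reach. The forecaster reasoned that N5 would keep the electrons of the breaking bond and that C3 would leave as an electrophilic fragment. The forecaster argued that C3-N5 would have to loosen first, since C8 could only bind the departing carbon after that; C3-C8 should then form, and N5-C4 should close last. The forecaster pictured one transition state at the centre of the path, and it expected so uneven a passage that the path would read as two stages.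

Now to the calculation. Unless something else is named, an energy here is an electronic energy at B3LYP-D3(BJ)/def2-SVP in the gas phase, and a barrier is counted from the complex of the two partners. The charges are IAO charges and the bond orders are of Wiberg's kind, in the IAO basis.

Let us watch N5, C4 and C3. 3% into the stretch of the path in which the bonds change, the electronic energy at B3LYP-D3(BJ)/def2-SVP in the gas phase stands at 37.9 kcal/mol above the complex of the two partners; C3-C8 is 2.82 Å long (bond order 0.01), N5-C4 is 2.13 Å long (0.14), C3-N5 is 1.49 Å long (0.97).

Do the bonds change together, or one after the other? Along the path N5-C4 changes before C3-C8, and along the path C3-N5 lags behind N5-C4. The blind forecast that N5-C4 would close last does not hold. We turn to the pair C3-N5 and C3-C8. The blind forecast that C3-N5 would change before C3-C8 along the path stays open: the calculation does not settle it. And the shape of the whole path? The forecast that the path would run in two stages does not hold: the path runs in one stage.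

Where does the transition state lie? The transition state lies at 56% of the stretch of the path in which the bonds change. Look at N5-C4 there. N5-C4 is further along than C3-C8 at the transition state, and at the transition state, N5-C4 is further along than C3-N5. The blind forecast that the transition state would be central holds: judged by how far the bond changes have come at the transition state, 59% on average (under 40% early, over 60% late), the transition state is central; the per cent of the stretch says where it lies on the way, which is another measure.

How high is the transition state? The calculation gives an 89.7 kcal/mol barrier in electronic energy above the complex of the two partners at ωB97M-V/def2-TZVP//B3LYP-D3(BJ)/def2-SVP in the gas phase. Beside it stands an 88.4 kcal/mol barrier in electronic energy above the complex of the two partners at B3LYP-D3(BJ)/def2-SVP in the gas phase. The blind forecast of 55.0 kcal/mol for the barrier in electronic energy above the complex of the two partners at B3LYP-D3(BJ)/def2-SVP in the gas phase was 33.4 kcal/mol too low.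

We return to C3-C8 and C3-N5. 99% into the stretch of the path in which the bonds change, the electronic energy at B3LYP-D3(BJ)/def2-SVP in the gas phase stands at 42.6 kcal/mol above the complex of the two partners; C3-C8 is 1.97 Å long (bond order 0.89), N5-C4 is 1.47 Å long (0.94), C3-N5 is 2.41 Å long (0.02). At 99% of that stretch the path is not yet at its end: the energy there lies 59.2 kcal/mol above the minimum at the product end of the path. The calculation finds a reaction energy in electronic energy between the minima at the two ends of the path at B3LYP-D3(BJ)/def2-SVP in the gas phase that comes to -16.6 kcal/mol.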